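Hydrogen member: `[CH:3]#[N+:5][O-:8].CC[C:2](C)=[CH2:9]>>CC[C@@:2]1(C)[O:8][N:5]=[CH:3][CH2:9]1`

Cyclopropyl member: `C1CC1[C:3]#[N+:5][O-:8].CC[C:2](C)=[CH2:9]>>CC[C@:2]1(C)[O:8][N:5]=[C:3](C2CC2)[CH2:9]1`

Taken from left to right as drawn, the one reaction is a 1,3-dipolar cycloaddition of a nitrile oxide to an alkene and so is the other.

Same in both: the alkene on the left-hand side, `[CH2:9]=[C:2](C)CC`, with its double bond between C2 and C9. C9 is the methylene end; C2 carries a methyl and an ethyl group. Its partner on the left is the nitrile oxide: C3 triple-bonded to N5, N5 singly bonded to O8, a formal plus charge on N5 and a formal minus charge on O8. The right-hand side is one uncharged molecule per reaction, with a five-membered ring running C2, O8, N5, C3, C9 and back to C2.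

Bond changes, told once for both members: two new bonds, C3-C9 and O8-C2. C3-N5 is a triple bond on the left and a double bond on the right. C9-C2 is a double bond on the left and a single bond on the right. No pair of atoms bonded on the left is unbonded on the right.

The changed group sits on C3: a hydrogen atom in the hydrogen member, a three-membered carbon ring attached through one of its carbons in the cyclopropyl member. C3 is itself an atom whose bonds change. On the left the group is on the carbon end of the nitrile oxide, next to N5; on the right it is on the ring atom C3, which stands between N5 and C9, and the group is outside the five-membered ring.

Two reaction energies within 1.0 kcal/mol of each other are too close to call; otherwise the more negative one is named as the lower; for both members the reaction energy is taken between the separate, relaxed molecules of the two sides, right-hand side less left-hand side; the structures of reactants and products were optimised once, at B3LYP-D3(BJ)/def2-SVP, and both levels use them; neither the kind of energy nor the medium changes: each number is an electronic reaction energy in the gas phase.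

At B3LYP/def2-SVP the hydrogen member shows a reaction energy of -40.4 kcal/mol, the cyclopropyl member one of -38.8 kcal/mol; the hydrogen member's reaction energy is the lower of the two, by 1.6 kcal/mol.

The hydrogen member has a reaction energy of -45.8 kcal/mol at B3LYP-D3(BJ)/def2-SVP, the cyclopropyl member one of -46.2 kcal/mol; the two differ by 0.4 kcal/mol: too close to call.

Run the cyclopropyl member's reaction forwards and the hydrogen member's backwards, on paper: the energy of that exchange is the cyclopropyl member's reaction energy less the hydrogen member's.

Putting B3LYP-D3(BJ)/def2-SVP in place of B3LYP/def2-SVP shifts the hydrogen member's reaction energy by -5.4 kcal/mol and the cyclopropyl member's by -7.4 kcal/mol: the difference goes from +1.6 kcal/mol to -0.4 kcal/mol, a change of 2.0 kcal/mol.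

Within the class (865 counted pairs from 961 reactions), this change of level shifts a reaction energy by 7.4 kcal/mol and the difference within a pair by 0.6 kcal/mol, median sizes; in eight pairs out of ten the difference changes by at most 1.3 kcal/mol; 597 pairs can be ranked at B3LYP/def2-SVP, and at B3LYP-D3(BJ)/def2-SVP the ranking is unchanged in 528, reversed in 8 and lost, as too close, in 61; that count includes this pair.

In the case of one more pair from this class, the difference at B3LYP-D3(BJ)/def2-SVP can be put equal to the one at B3LYP/def2-SVP, a rule that is off by 1.3 kcal/mol or less eight times out of ten; the lower member stays the lower in 528 of 597 pairs that can be ranked; single reaction energies are shifted at least twice as much, 7.4 kcal/mol against 0.6 kcal/mol in the median; the accuracy of either level is not what these counts test.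

The rule, applied to this pair, misses by 2.0 kcal/mol, outside the 1.3 kcal/mol allowed; the ranking that can be given at B3LYP/def2-SVP, with the hydrogen member lower, is too close to call at B3LYP-D3(BJ)/def2-SVP.

How often such an estimate holds was counted on some computed cases of the class; for further cases it may hold less often.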